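`CNC(=O)[c:6]1[n:11][n:5][cH:2][n:7][n:8]1.CO[C:10]#[CH:9]`

I start with the drawing. C6 of the six-membered ring carries the amide group. C2, across the ring, carries only hydrogen. On the alkyne, C10 carries the methoxy group and C9 carries hydrogen. Here is the step as drawn: `CNC(=O)[c:6]1[n:11][n:5][cH:2][n:7][n:8]1.CO[C:10]#[CH:9]>>CNC(=O)[C@:6]12[N:11]=[N:5][C@H:2]([N:7]=[N:8]1)[CH:9]=[C:10]2OC`.

The step drawn here, read from left to right, is a Diels-Alder reaction of an azine with an alkyne.

Two bonds form: C6-C10 and C2-C9. C10-C9 drops to a double bond. N8-N7 and N11-N5 each rise to a double bond. C6-N8, C6-N11, N7-C2 and N5-C2 each drop to a single bond.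

How high should the barrier be? The forecaster reasoned that the amide group would pull electron density out of the ring. It reasoned that the methoxy group would push density into the triple bond. The forecaster thought C9 would be the more nucleophilic end. It mistakenly judged that pairing C9 with C2 would leave the strongest match unused; in fact the amide on C6 makes C2 the more electrophilic ring carbon, so this is the matched pairing. The forecaster expected a barrier below that of a plain alkyne but raised by this orientation. And the energy of the whole step? The forecaster reasoned that two new carbon-carbon sigma bonds would outweigh the lost alkyne pi bond and the weakly stabilised ring pi system. It expected a step clearly downhill.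

I need numbers now. Energies are given in electronic energy at ωB97M-V/def2-TZVP//B3LYP-D3(BJ)/def2-SVP in the gas phase and a barrier is counted from the separated molecules, unless something else is named. For this saddle point the calculation gives a barrier of 11.7 kcal/mol at ωB97M-V/def2-TZVP//B3LYP-D3(BJ)/def2-SVP in the gas phase, in electronic energy, above the separated molecules. The barrier first: the blind forecast of 18.0 kcal/mol for the barrier in electronic energy above the separated molecules at ωB97M-V/def2-TZVP//B3LYP-D3(BJ)/def2-SVP in the gas phase came out 6.3 kcal/mol too high.

Now I move through the kinds of energy, one at a time. Zero-point energy is the vibrational energy a molecule keeps even in its lowest state. With that term included, I have a barrier of 12.9 kcal/mol at ωB97M-V/def2-TZVP//B3LYP-D3(BJ)/def2-SVP in the gas phase, in electronic energy with zero-point energy, above the separated molecules. Enthalpy comes next, and I get a barrier of 12.2 kcal/mol at ωB97M-V/def2-TZVP//B3LYP-D3(BJ)/def2-SVP in the gas phase, in enthalpy, above the separated molecules. Then I reach free energy, with a barrier of 26.0 kcal/mol at ωB97M-V/def2-TZVP//B3LYP-D3(BJ)/def2-SVP in the gas phase, in free energy (harmonic, 1 atm), above the separated molecules. I treat the low modes separately and arrive at a barrier of 26.4 kcal/mol at ωB97M-V/def2-TZVP//B3LYP-D3(BJ)/def2-SVP in the gas phase, in free energy (low modes after Grimme, 1 atm), above the separated molecules. I switch the standard state, which brings a barrier of 24.1 kcal/mol at ωB97M-V/def2-TZVP//B3LYP-D3(BJ)/def2-SVP in the gas phase, in free energy (harmonic, 1 M), above the separated molecules. With both treatments in place, I have a barrier of 24.5 kcal/mol at ωB97M-V/def2-TZVP//B3LYP-D3(BJ)/def2-SVP in the gas phase, in free energy (low modes after Grimme, 1 M), above the separated molecules.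

Now I keep the structures fixed and swap the method. One set of structures, the saddle point and the minima on both sides as optimised at B3LYP-D3(BJ)/def2-SVP, gives a barrier in electronic energy above the separated molecules in the gas phase of 4.6 kcal/mol at B3LYP-D3(BJ)/def2-SVP, 11.4 kcal/mol at B3LYP/6-31G(d), 2.9 kcal/mol at B3LYP-D3(BJ)/6-31G(d), 12.2 kcal/mol at M06-2X/def2-TZVP and 11.7 kcal/mol at ωB97M-V/def2-TZVP. I take the shifts singly. Set against B3LYP-D3(BJ)/def2-SVP, B3LYP/6-31G(d)//B3LYP-D3(BJ)/def2-SVP raises the barrier, counted from the separated molecules, by 6.8 kcal/mol; both barriers are in electronic energy in the gas phase. On to the next: set against B3LYP-D3(BJ)/def2-SVP, B3LYP-D3(BJ)/6-31G(d)//B3LYP-D3(BJ)/def2-SVP lowers the barrier, counted from the separated molecules, by 1.7 kcal/mol; both barriers are in electronic energy in the gas phase. One remains: set against B3LYP-D3(BJ)/def2-SVP, M06-2X/def2-TZVP//B3LYP-D3(BJ)/def2-SVP raises the barrier, counted from the separated molecules, by 7.6 kcal/mol; both barriers are in electronic energy in the gas phase.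

Where does the step lead? The path ends with a -38.7 kcal/mol reaction energy at ωB97M-V/def2-TZVP//B3LYP-D3(BJ)/def2-SVP in the gas phase, in electronic energy, between the minima at the two ends of the path. The geometry's own method gives a -36.3 kcal/mol reaction energy at B3LYP-D3(BJ)/def2-SVP in the gas phase, in electronic energy, between the minima at the two ends of the path. The separated species give a -49.3 kcal/mol reaction energy at ωB97M-V/def2-TZVP//B3LYP-D3(BJ)/def2-SVP in the gas phase, in electronic energy, between the separate, relaxed molecules of the two sides. The blind forecast of -30.0 kcal/mol for the reaction energy in electronic energy between the separate, relaxed molecules of the two sides at ωB97M-V/def2-TZVP//B3LYP-D3(BJ)/def2-SVP in the gas phase came out 19.3 kcal/mol too high.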